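Which groups sit on the reacting atoms? The reaction as drawn is `Clc1cccc([C:4]#[N+:3][O-:9])c1.CO[C:8]#[CH:7]>>CO[c:8]1[c:4](-c2cccc(Cl)c2)[n:3][o:9][cH:7]1`. On the one side, C4 bears the chlorophenyl ring and is triply bonded to N3. N3 carries the formal positive charge and O9, bonded to it, the formal negative one. On the other side, C8 bears the methoxy group and C7 bears a hydrogen. The new bonds C4-C8 and O9-C7 form, and the product ring holds five atoms: C4, N3, O9, C7 and C8.

The step drawn here, read from left to right, is a 1,3-dipolar cycloaddition of a nitrile oxide to an alkyne.

What height should the structures alone lead one to expect? The forecaster reasoned that the methoxy group would donate strongly into the alkyne and give C7 the largest coefficient in its highest occupied orbital. C7 would then be expected to pair with C4, so the path drawn here should be the electronically less favoured one. The forecaster expected weaker orbital matching to add to the barrier. The two substituted atoms would end up adjacent, and that should add to it as well. The forecaster thought the aryl ring on C4 would stabilise the reactant and add a bit more.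

What energy change should the step bring? The forecaster reasoned that two pi bonds, one from a high-energy alkyne and one from the nitrile oxide, would become two sigma bonds in an aromatic ring, and that this should release energy. It thought the methoxy group would add little penalty.

How high is the climb in the calculation? Energies are given in electronic energy at ωB97M-V/def2-TZVP//B3LYP-D3(BJ)/def2-SVP in the gas phase and a barrier is counted from the separated molecules, unless something else is named. The step has a barrier that comes to 15.7 kcal/mol in electronic energy above the separated molecules at ωB97M-V/def2-TZVP//B3LYP-D3(BJ)/def2-SVP in the gas phase. The blind forecast of 15.0 kcal/mol for the barrier in electronic energy above the separated molecules at ωB97M-V/def2-TZVP//B3LYP-D3(BJ)/def2-SVP in the gas phase came out 0.7 kcal/mol too low, which counts as a hit.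

Does that height depend on the method applied to the same structures? One set of structures, the saddle point and the minima on both sides as optimised at B3LYP-D3(BJ)/def2-SVP, gives a barrier in electronic energy above the separated molecules in the gas phase of 11.0 kcal/mol at B3LYP-D3(BJ)/def2-SVP, 19.3 kcal/mol at M06-2X/def2-TZVP, 15.1 kcal/mol at ωB97X-D/def2-SVP and 15.7 kcal/mol at ωB97M-V/def2-TZVP. The level of the geometry itself serves as the reference for the next two comparisons. From B3LYP-D3(BJ)/def2-SVP to M06-2X/def2-TZVP//B3LYP-D3(BJ)/def2-SVP the barrier, counted from the separated molecules, rises by 8.3 kcal/mol; both barriers are in electronic energy in the gas phase. From B3LYP-D3(BJ)/def2-SVP to ωB97X-D/def2-SVP//B3LYP-D3(BJ)/def2-SVP the barrier, counted from the separated molecules, rises by 4.1 kcal/mol; both barriers are in electronic energy in the gas phase.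

What does a surrounding continuum do to the climb? Two models of a polar solvent come first: at B3LYP-D3(BJ)/def2-SVP, in electronic energy, a conductor-like polarizable continuum model of acetonitrile in place of the gas phase raises the barrier, counted from the separated molecules, by 2.9 kcal/mol, and at B3LYP-D3(BJ)/def2-SVP, in electronic energy, the SMD (solvation model based on density) continuum model of acetonitrile in place of the gas phase raises the barrier, counted from the separated molecules, by 2.6 kcal/mol. The other solvent comes next. At B3LYP-D3(BJ)/def2-SVP, in electronic energy, a conductor-like polarizable continuum model of toluene in place of the gas phase raises the barrier, counted from the separated molecules, by 1.6 kcal/mol, and at B3LYP-D3(BJ)/def2-SVP, in electronic energy, the SMD (solvation model based on density) continuum model of toluene in place of the gas phase raises the barrier, counted from the separated molecules, by 1.8 kcal/mol.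

Where does the step lead? The path ends with a reaction energy that comes to -82.7 kcal/mol in electronic energy between the minima at the two ends of the path at ωB97M-V/def2-TZVP//B3LYP-D3(BJ)/def2-SVP in the gas phase. The geometry's own method yields a reaction energy that comes to -77.8 kcal/mol in electronic energy between the minima at the two ends of the path at B3LYP-D3(BJ)/def2-SVP in the gas phase. The step also carries a reaction energy that comes to -88.0 kcal/mol in electronic energy between the separate, relaxed molecules of the two sides at ωB97M-V/def2-TZVP//B3LYP-D3(BJ)/def2-SVP in the gas phase. The blind forecast of -66.0 kcal/mol for the reaction energy in electronic energy between the separate, relaxed molecules of the two sides at ωB97M-V/def2-TZVP//B3LYP-D3(BJ)/def2-SVP in the gas phase came out 22.0 kcal/mol too high.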